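`[BH3-:6][NH3+:7].COC(OC)[C:4](C(F)F)=[O:2]`

Start with the ketone partner. C4 is the carbonyl carbon, double-bonded to O2. On one side of C4 stands a difluoromethyl group, a carbon with two fluorines and one hydrogen. On the other side stands a dimethoxymethyl group, a carbon with two methoxy groups and one hydrogen. The fluorines and the methoxy groups stay untouched, as drawn on both sides. The second partner has just two heavy atoms: boron B6 joined to nitrogen N7, three hydrogens on each, a formal minus charge on boron and a formal plus charge on nitrogen. Of those six hydrogens, two matter here, H6 on B6 and H7 on N7. Drawn out, the step is `[BH3-:6][NH3+:7].COC(OC)[C:4](C(F)F)=[O:2]>>[BH2:6][NH2:7].COC(OC)[C@@H:4](C(F)F)[OH:2]`. The step drawn here, read from left to right, is a transfer of two hydrogens from an amine borane to a carbonyl group.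

Comparing the two sides of that drawing, H6 moves from B6 to C4 and H7 moves from N7 to O2. Two bonds form, H6-C4 and H7-O2, and two break, B6-H6 and H7-N7. C4-O2 drops to a single bond, which leaves C4 with four different groups: hydrogen, hydroxyl, difluoromethyl and dimethoxymethyl. On the other side of the arrow, boron and nitrogen each keep two hydrogens and the formal charges are gone. The drawing alone gives no energies, so those have to come from the calculation.

Unless something else is named, an energy here is an electronic energy at B3LYP-D3(BJ)/def2-SVP in the gas phase, and a barrier is counted from the complex of the two partners. The bond orders are of Wiberg's kind, in the IAO basis. In the calculation, the four bonds to watch are H7-O2, H6-C4, H7-N7 and B6-H6: 1% into the stretch of the path in which the bonds change, the electronic energy at B3LYP-D3(BJ)/def2-SVP in the gas phase stands at 1.4 kcal/mol above the complex of the two partners; H7-O2 is 2.01 Å long (bond order 0.03), H6-C4 is 2.05 Å long (0.06), H7-N7 is 1.03 Å long (0.86), B6-H6 is 1.24 Å long (0.88).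

Where does the transition state lie? The transition state comes at 46% of the stretch of the path in which the bonds change. How high does it stand? The calculation gives a barrier in electronic energy above the complex of the two partners at B3LYP-D3(BJ)/def2-SVP in the gas phase that comes to 4.4 kcal/mol. Set beside it stands a barrier in electronic energy above the complex of the two partners at ωB97M-V/def2-TZVP//B3LYP-D3(BJ)/def2-SVP in the gas phase that comes to 8.2 kcal/mol. How far have the four bonds moved at that saddle point? The four forming and breaking bonds have made 34% of their change in bond order at the transition state, on average: by that measure (under 40% early, over 60% late) it is early; where it lies on the way, in per cent of the stretch, is another measure. The path runs in one stage.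

Now look again at H7-O2, H6-C4, H7-N7 and B6-H6: 100% into the stretch of the path in which the bonds change, the electronic energy at B3LYP-D3(BJ)/def2-SVP in the gas phase stands at 15.9 kcal/mol below the complex of the two partners; H7-O2 is 0.98 Å long (bond order 0.79), H6-C4 is 1.11 Å long (0.85), H7-N7 is 1.92 Å long (0.08), B6-H6 is 1.85 Å long (0.07). The point at 100% of that stretch is not the path's end: its energy stands 9.6 kcal/mol above the minimum at the product end of the path. The step as a whole comes with a -25.5 kcal/mol reaction energy in electronic energy between the minima at the two ends of the path at B3LYP-D3(BJ)/def2-SVP in the gas phase.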